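The reactant `NC(=O)CO[CH:7]=[O:2]` is a formate ester. Its formyl carbon C7 carries the hydrogen H7, the doubly bonded oxygen O2 and an alkoxy oxygen, and that alkoxy oxygen leads through a methylene group to a primary amide. With labels on the reacting atoms the step is written `NC(=O)CO[CH:7]=[O:2]>>NC(=O)CO[C-:7]=[OH+:2]`. In the product `NC(=O)CO[C-:7]=[OH+:2]` the hydrogen sits on O2, which is drawn with a positive formal charge, and C7 is drawn with a negative one and has only two neighbours. Two bonds change as drawn: C7-H7 breaks and O2-H7 forms. The hydrogen moves between two atoms that are themselves bonded, so C7, O2 and H7 form a ring of three atoms at the transition state. The methylene group and the amide keep all their bonds.

From the structures alone a forecaster expected a costly step. The forecaster reasoned that H7 would have to bridge C7 and O2 at an acute angle and that the bond to be given up would be a strong one. It reasoned that the alkoxy group would stabilise the carbene-like transition state, so the cost should stay below that of a plain aldehyde. The forecaster held that the product would lie above the ester and that the transition state should therefore be late. The forecaster argued that the hydrogen would have to be pulled away from C7 to come within reach of O2, so it expected C7-H7 to change before O2-H7. The forecaster pictured no intermediate and expected the two changes to overlap in one stage.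

Two conventions are needed for following the path. For the energies, unless something else is named, an energy here is an electronic energy at B3LYP-D3(BJ)/def2-SVP in the gas phase, and a barrier is counted from the minimum at the reactant end of the path. For the bonds, by bond order is meant the Wiberg bond order in the IAO basis.

Where does H7 stand at the start of the stretch, and what has been paid by then? The calculation gives a point there: 3% into the stretch of the path in which the bonds change, the electronic energy at B3LYP-D3(BJ)/def2-SVP in the gas phase stands at 68.8 kcal/mol above the minimum at the reactant end of the path; O2-H7 is 1.42 Å long (bond order 0.08), C7-H7 is 1.17 Å long (0.80). The next thing to look for is the top of the profile. According to the calculation, the transition state comes at 34% of the stretch of the path in which the bonds change. On its position: the blind forecast that the transition state would be late does not hold: judged by how far the bond changes have come, the transition state is early. The height of the profile comes out as a barrier of 81.5 kcal/mol in electronic energy above the minimum at the reactant end of the path at B3LYP-D3(BJ)/def2-SVP in the gas phase. On the same geometries the calculation also gives a barrier of 79.1 kcal/mol in electronic energy above the minimum at the reactant end of the path at ωB97M-V/def2-TZVP//B3LYP-D3(BJ)/def2-SVP in the gas phase. On the height: the blind forecast of 72.0 kcal/mol for the barrier in electronic energy above the minimum at the reactant end of the path at B3LYP-D3(BJ)/def2-SVP in the gas phase came out 9.5 kcal/mol too low.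

Beyond the top, the hydrogen is to be watched on the oxygen side of the three-membered ring. The calculation gives a point there: 73% into the stretch of the path in which the bonds change, the electronic energy at B3LYP-D3(BJ)/def2-SVP in the gas phase stands at 66.6 kcal/mol above the minimum at the reactant end of the path; O2-H7 is 1.01 Å long (bond order 0.68), C7-H7 is 1.46 Å long (0.14).

What remains is how each of the two bonds progresses along the stretch. For the bond to carbon, C7-H7 is half changed at 39% of the stretch of the path in which the bonds change. For the bond to oxygen, O2-H7 is half changed at 44% of that stretch. On the sequence: the blind forecast that C7-H7 would change before O2-H7 along the path stays open: the calculation does not settle it. On the shape of the path: the forecast that the path would run in one stage holds: the path runs in one stage.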